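`COc1cccc([C:1](=O)[O:6]/[C:4](C)=[N:7]/C)c1`

The question is how high the barrier of this step lies and how that number depends on level and medium.

In the reactant, C1 is a carbonyl carbon that carries a benzene ring with a methoxy group in the meta position and is single-bonded to O6. O6 leads on to C4, which bears a methyl group and a double bond to N7, and N7 carries a methyl group of its own. The step as drawn is `COc1cccc([C:1](=O)[O:6]/[C:4](C)=[N:7]/C)c1>>COc1cccc([C:1](=O)[N:7](C)[C:4](C)=[O:6])c1`. The step drawn here, read from left to right, is a Mumm rearrangement. Reading across the arrow, the N7-C1 bond forms and the O6-C1 bond breaks. C4-O6 rises to a double bond, and C4-N7 drops to a single bond. The product has N7 bonded to C1, C4 and its methyl group, and both C1 and C4 are carbonyl carbons.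

The forecaster pictured one motion with N7 attacking C1 and O6 leaving. It reasoned that the angles at C1 and C4 would be forced away from their usual values. It expected the nitrogen lone pair to reach C1 at an awkward angle. It assumed that the gas phase would offer no solvent to stabilise the polarised ring. The forecaster concluded that all this should raise the barrier. For the overall change, the forecaster reasoned that conjugation of N7 with two carbonyl groups should favour the product. It expected some cost at the trisubstituted nitrogen, but it thought the net change should still be clearly negative.

Now the numbers. What follows is electronic energy at ωB97M-V/def2-TZVP on geometries from B3LYP-D3(BJ)/def2-SVP in the gas phase wherever nothing else is named, with each barrier counted from the reactant at its lowest located minimum. The calculation places the saddle point at a barrier of 22.9 kcal/mol in electronic energy above the reactant at its lowest located minimum at ωB97M-V/def2-TZVP//B3LYP-D3(BJ)/def2-SVP in the gas phase. The blind forecast of 30.0 kcal/mol for the barrier in electronic energy above the reactant at its lowest located minimum at ωB97M-V/def2-TZVP//B3LYP-D3(BJ)/def2-SVP in the gas phase lies 7.1 kcal/mol over the calculated value.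

The level of theory is the next thing to vary. Across the five levels, the barrier in electronic energy above the reactant at its lowest located minimum in the gas phase, always with the saddle point and the minima on both sides as optimised at B3LYP-D3(BJ)/def2-SVP, comes to 21.4 kcal/mol at B3LYP-D3(BJ)/def2-SVP, 22.4 kcal/mol at ωB97X-D/6-311+G(d,p), 22.9 kcal/mol at ωB97X-D/def2-SVP, 22.7 kcal/mol at ωB97X-D/def2-TZVP and 22.9 kcal/mol at ωB97M-V/def2-TZVP. Taken one at a time, going from B3LYP-D3(BJ)/def2-SVP to ωB97X-D/6-311+G(d,p)//B3LYP-D3(BJ)/def2-SVP, in electronic energy in the gas phase, moves the barrier, counted from the reactant at its lowest located minimum, by 0.9 kcal/mol, which counts as about the same. Likewise, going from B3LYP-D3(BJ)/def2-SVP to ωB97X-D/def2-SVP//B3LYP-D3(BJ)/def2-SVP, in electronic energy in the gas phase, raises the barrier, counted from the reactant at its lowest located minimum, by 1.4 kcal/mol. In the same way, going from B3LYP-D3(BJ)/def2-SVP to ωB97X-D/def2-TZVP//B3LYP-D3(BJ)/def2-SVP, in electronic energy in the gas phase, raises the barrier, counted from the reactant at its lowest located minimum, by 1.3 kcal/mol.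

The medium comes last, with two continuum models for each of two solvents. Going from the gas phase to a conductor-like polarizable continuum model of acetonitrile at B3LYP-D3(BJ)/def2-SVP, in electronic energy, lowers the barrier, counted from the reactant at its lowest located minimum, by 1.8 kcal/mol, while going from the gas phase to the SMD (solvation model based on density) continuum model of acetonitrile at B3LYP-D3(BJ)/def2-SVP, in electronic energy, lowers the barrier, counted from the reactant at its lowest located minimum, by 2.2 kcal/mol. For the other solvent, going from the gas phase to a conductor-like polarizable continuum model of toluene at B3LYP-D3(BJ)/def2-SVP, in electronic energy, moves the barrier, counted from the reactant at its lowest located minimum, by 0.9 kcal/mol, which counts as about the same, while going from the gas phase to the SMD (solvation model based on density) continuum model of toluene at B3LYP-D3(BJ)/def2-SVP, in electronic energy, lowers the barrier, counted from the reactant at its lowest located minimum, by 1.8 kcal/mol.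

The step leads on to the product. The path ends with a reaction energy of -14.8 kcal/mol in electronic energy between the minima at the two ends of the path at ωB97M-V/def2-TZVP//B3LYP-D3(BJ)/def2-SVP in the gas phase. The geometry's own level gives a reaction energy of -16.2 kcal/mol in electronic energy between the minima at the two ends of the path at B3LYP-D3(BJ)/def2-SVP in the gas phase. The two sides apart show a reaction energy of -14.7 kcal/mol in electronic energy between the separate, relaxed molecules of the two sides at ωB97M-V/def2-TZVP//B3LYP-D3(BJ)/def2-SVP in the gas phase. The blind forecast of -17.0 kcal/mol for the reaction energy in electronic energy between the separate, relaxed molecules of the two sides at ωB97M-V/def2-TZVP//B3LYP-D3(BJ)/def2-SVP in the gas phase lies 2.3 kcal/mol under the calculated value.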